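As drawn, `[H]/N=C(/[C:4](C)=[O:1])[CH:5](C)[OH:7]` has a central imine carbon that carries two side arms. One arm is an acetyl group: C4 bears a methyl group and is doubly bonded to O1. The other arm is a secondary alcohol: C5 bears a methyl group, the hydrogen H5 and the hydroxyl oxygen O7, which holds H7. C4 and C5 are both joined to the imine carbon and have no bond to each other.

What does the product ask of these atoms? In `[H]/N=C(/[CH:4](C)[OH:1])[C:5](C)=[O:7]` the two arms have exchanged their roles. C4 now carries the former H5 and a hydroxyl group, and C5 is the carbonyl carbon. Two hydrogens have to cross from one arm to the other.

Which bonds does that involve? C5-H5 breaks and C4-H5 forms, which moves one hydrogen from carbon to carbon. O7-H7 breaks and O1-H7 forms, which moves the other hydrogen from oxygen to oxygen. C5-O7 rises to a double bond and C4-O1 drops to a single bond.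

What shape does the saddle point take? The reacting atoms form a ring of six atoms there: C4, O1, H7, O7, C5 and H5.

Where do the geometries come from, and how are the energies counted? For everything below, the level is B3LYP-D3(BJ)/def2-SVP in the gas phase and the energies are given in electronic energy, unless something else is named; a barrier is counted from the minimum at the reactant end of the path. The saddle point and the minima on both sides were optimised at that level, and every other level named below is a single point on those structures.

How far does the barrier depend on the level at which the energy is evaluated? Three other levels are available, and the shifts come ahead of the barriers themselves.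

What does leaving out the dispersion correction in the level's name do, with the basis set kept? The calculation finds that in electronic energy in the gas phase, the change from B3LYP-D3(BJ)/def2-SVP to B3LYP/def2-SVP//B3LYP-D3(BJ)/def2-SVP raises the barrier, counted from the minimum at the reactant end of the path, by 1.4 kcal/mol.

What happens on going to the next level, which differs in both parts of its name? Here, in electronic energy in the gas phase, the change from B3LYP-D3(BJ)/def2-SVP to M06-2X/def2-TZVP//B3LYP-D3(BJ)/def2-SVP raises the barrier, counted from the minimum at the reactant end of the path, by 6.4 kcal/mol.

And for the remaining level, with that same basis set? For this one, in electronic energy in the gas phase, the change from B3LYP-D3(BJ)/def2-SVP to ωB97M-V/def2-TZVP//B3LYP-D3(BJ)/def2-SVP raises the barrier, counted from the minimum at the reactant end of the path, by 5.7 kcal/mol.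

How high, then, is the barrier of this double hydrogen transfer at each level? Taken in the same order, the barrier in electronic energy above the minimum at the reactant end of the path in the gas phase, always with the saddle point and the minima on both sides as optimised at B3LYP-D3(BJ)/def2-SVP, comes to 57.6 kcal/mol at B3LYP-D3(BJ)/def2-SVP, 58.9 kcal/mol at B3LYP/def2-SVP, 63.9 kcal/mol at M06-2X/def2-TZVP and 63.2 kcal/mol at ωB97M-V/def2-TZVP.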